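What sits on the reacting atoms, as drawn? Take the ethyl member: `CC[c:1]1o[cH:9][cH:5][cH:3]1.FC[CH:7]=[O:4]>>CC[C@@:1]12O[C@@H:9]([CH:5]=[CH:3]1)[O:4][C@H:7]2CF`. The furan `CC[c:1]1[cH:3][cH:5][cH:9]o1` carries its ethyl group on C1, a ring carbon joined directly to the ring oxygen. The other carbon beside that oxygen, C9, carries a hydrogen. C3 and C5 lie between these two ring carbons and bear hydrogen as well. The second reactant is the aldehyde `[O:4]=[CH:7]CF`: C7 is its carbonyl carbon, bearing a hydrogen and a fluoromethyl group, and O4 is its carbonyl oxygen.

Which bonds have to change? Two bonds form, C1-C7 and C9-O4, and the atoms C1, C3, C5, C9, O4 and C7 make up a ring of six atoms at the transition state. As drawn, C3-C5 rises to a double bond, while C1-C3, C5-C9 and C7-O4 each drop to a single bond. The drawn product of the ethyl member is `CC[C@@:1]12[CH:3]=[CH:5][C@@H:9]([O:4][C@H:7]1CF)O2`, in which C9 carries two oxygen atoms.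

What differs from one member to the next? The aldehyde stays the same, and the variation lies in the group on C1, directly on an atom that takes up a new bond. The methylthio member `CS[c:1]1[cH:3][cH:5][cH:9]o1` joins its group to C1 through sulfur. The methoxy member `CO[c:1]1[cH:3][cH:5][cH:9]o1` joins it through oxygen. The acetamido member `CC(=O)N[c:1]1[cH:3][cH:5][cH:9]o1` joins it through nitrogen, and that nitrogen also bears a carbonyl group. Three members therefore hold an atom other than carbon on C1, and the ethyl member holds a carbon there.

What could these drawings alone lead one to anticipate? The forecaster reasoned that a stronger push of electrons into the furan ring should speed the reaction. It also reasoned that a larger group beside the forming C1-C7 bond should slow it. The forecaster expected that the methoxy group would give the lowest barrier because it should be a strong donor and small. The acetamido group was thought to come second because its acyl group should draw away part of the nitrogen lone pair. The methylthio group should come third because the sulfur lone pair should overlap poorly with the ring. The forecaster expected that the ethyl group would give the highest barrier because it should donate only weakly.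

Before any number can answer that, a reader has to know what is being counted: unless the sentence names something else, read every energy as electronic energy at ωB97M-V/def2-TZVP on geometries from B3LYP-D3(BJ)/def2-SVP in the gas phase and every barrier as measured from the separated molecules. How high, then, are the four barriers? The blind forecast that the barriers would rise in the order the methoxy member, the acetamido member, the methylthio member and the ethyl member does not hold: in rising order of the barrier in electronic energy above the separated molecules at ωB97M-V/def2-TZVP//B3LYP-D3(BJ)/def2-SVP in the gas phase: the acetamido member, 19.6 kcal/mol, and the ethyl member, 20.2 kcal/mol, about the same; the methoxy member, 22.0 kcal/mol, and the methylthio member, 22.5 kcal/mol, about the same. What width does the whole series span? The calculation puts it at a range of 2.9 kcal/mol between the lowest and the highest value of the barrier in electronic energy above the separated molecules at ωB97M-V/def2-TZVP//B3LYP-D3(BJ)/def2-SVP in the gas phase in the series. A second yardstick comes from the geometries themselves, with a range of 2.2 kcal/mol between the lowest and the highest value of the barrier in electronic energy above the separated molecules at B3LYP-D3(BJ)/def2-SVP in the gas phase in the series.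

Does the energy of the overall ring closure deserve a look next? For the first member the calculation has a reaction energy for the ethyl member of -1.9 kcal/mol in electronic energy between the separate, relaxed molecules of the two sides at ωB97M-V/def2-TZVP//B3LYP-D3(BJ)/def2-SVP in the gas phase. The sulfur case comes with a reaction energy for the methylthio member of -1.4 kcal/mol in electronic energy between the separate, relaxed molecules of the two sides at ωB97M-V/def2-TZVP//B3LYP-D3(BJ)/def2-SVP in the gas phase. Beside it stands a reaction energy for the methoxy member of -2.8 kcal/mol in electronic energy between the separate, relaxed molecules of the two sides at ωB97M-V/def2-TZVP//B3LYP-D3(BJ)/def2-SVP in the gas phase. The nitrogen case brings a reaction energy for the acetamido member of -2.1 kcal/mol in electronic energy between the separate, relaxed molecules of the two sides at ωB97M-V/def2-TZVP//B3LYP-D3(BJ)/def2-SVP in the gas phase.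

What happens at the saddle point itself? One convention has to come in here: by bond order is meant the Wiberg bond order in the IAO basis, at B3LYP-D3(BJ)/def2-SVP. Where on the path does that point sit? The transition state is central in all four members. How far have the new bonds come there, member by member? On average the two forming bonds stand at 52% of their change in bond order at the transition state of the ethyl member, and on average the two forming bonds stand at 53% of their change in bond order at the transition state of the methylthio member. For the remaining pair, on average the two forming bonds stand at 50% of their change in bond order at the transition state of the methoxy member, and on average the two forming bonds stand at 51% of their change in bond order at the transition state of the acetamido member.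

An average can hide the two bonds behind it, and the acetamido member needs a separate look. C1-C7 stands at 64% of its change in bond order, and C9-O4 stands at 38% of its change in bond order. C1-C7 is further along than C9-O4 at the transition state of the acetamido member.

How evenly do the two bonds change in each member? The optimised structures give a synchronicity of 0.75 at the transition state of the acetamido member and a synchronicity of 0.80 at the transition state of the ethyl member. The same measure yields a synchronicity of 0.82 at the transition state of the methoxy member, beside a synchronicity of 0.85 at the transition state of the methylthio member.

One plain distance remains to be asked about, the gap between the oxygen O4 and the ring carbon C9. In rising order of the length of C9-O4 at the transition state: the methylthio member, 1.94 Å; the ethyl member, 1.99 Å, and the methoxy member, 1.99 Å, about the same; the acetamido member, 2.05 Å. Does the barrier go along with this distance?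

Among the four members, in every pair that differs in both, the lower barrier in electronic energy above the separated molecules at ωB97M-V/def2-TZVP//B3LYP-D3(BJ)/def2-SVP in the gas phase goes with the longer C9-O4 distance at the transition state; in one further pair the barrier differs though that distance does not.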